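Groups at the reacting atoms, straight off the drawing: `C/[N+:9]([CH2-:5])=[CH:1]\C#N.C[C:4](C)=[CH2:6]>>C[N:9]1[CH2:5][C:4](C)(C)[CH2:6][C@H:1]1C#N`. Start with the left-hand reactant, `[CH2-:5]/[N+:9](C)=[CH:1]/C#N`. Its centre is N9, which carries a formal plus charge and a methyl group. N9 is bonded to two further carbons, and these are the two ends that react. C5 is a bare methylene end with the formal minus charge, joined to N9 by a single bond and bearing only its two hydrogens. C1 is joined to N9 by a double bond and carries one hydrogen and the cyano group. So the two ends of this reactant differ as drawn: one bears a substituent, the other none. The right-hand reactant, `[CH2:6]=[C:4](C)C`, is a plain alkene made of carbon and hydrogen alone. C4 carries two methyl groups and no hydrogen, C6 is a methylene end with two hydrogens, and the double bond joins the two.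

As drawn, from left to right, this step is a 1,3-dipolar cycloaddition of an azomethine ylide to an alkene.

Now the step itself, for later me. Two bonds form, each joining an end of one reactant to an end of the other. C1-C6 forms between the carbon with the cyano group and the methylene end of the alkene. C5-C4 forms between the methylene end of the left-hand reactant and the carbon with the two methyl groups. Note the pairing: the substituted C1 meets the unsubstituted C6, and the unsubstituted C5 meets the substituted C4. C6-C4 drops to a single bond, and so does C1-N9. The product is `C[N:9]1[CH2:5][C:4](C)(C)[CH2:6][C@H:1]1C#N`, a saturated ring of five atoms, four carbons and one nitrogen. Going round it from N9, the atoms run C5, C4, C6, C1 and back to N9. N9 keeps its methyl group and has lost its formal charge, and C5 has lost its formal charge too. C4 now has four carbon neighbours: its two methyl groups, C5 and C6. C1 keeps its cyano group and its hydrogen, and it is the one stereocentre drawn in the product.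

How far have C1-C6 and C5-C4 come at the saddle point, and where does this step stand among its like?

Energies are electronic, at B3LYP-D3(BJ)/def2-SVP in the gas phase, counted from the complex of the two partners; how far a bond has come means the share made of its change in Wiberg bond order between the path's two ends. The barrier comes to 7.4 kcal/mol, the reaction energy to -44.8 kcal/mol. The saddle point has C1-C6 at 2.44 Å (bond order 0.27) and C5-C4 at 2.33 Å (bond order 0.30). At the saddle point the two forming bonds have come 29% of their way on the mean; its class, 258 steps computed alike, has a median of 27%, with eight of ten from 20% to 30%: this step lies at the upper edge of that span. Of these steps the half with a reaction energy of -43.0 kcal/mol or under has its saddle points at a median of 26%, the other half at 27%: in this class the two halves do not part clearly; this step is of the more downhill half. Beside two other classes computed alike, from the most downhill on, each with its median reaction energy and the median of how far the bonds have come at its saddle points: this step's class, 258 steps: -43.0 kcal/mol, 27%; a transfer of two hydrogens from an amine borane to an imine, 36 steps: -19.1 kcal/mol, 38%; a Nazarov cyclisation, 34 steps: -2.8 kcal/mol, 45%. For steps of this kind the more reliable ωB97M-V/def2-TZVP puts the reaction energy about 9 kcal/mol lower than B3LYP-D3(BJ)/def2-SVP does, which would make it about -54 kcal/mol for this step. At ωB97M-V/def2-TZVP the median reaction energy for this step's class would be about -52 kcal/mol in place of -43.0 kcal/mol.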